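The forecaster thought first of how little dihydrogen would offer a carbonyl group. It reasoned that the molecule's one bond should be strong and evenly shared, with nothing on either hydrogen that could engage carbon or oxygen. The forecaster pictured the four reacting atoms pinned into a small ring, and it reasoned that overlap in such a ring would be poor. The forecaster concluded that the bond between the two hydrogens would have to stretch a good deal before the new bonds could pay anything back.

The structures themselves are quickly read. The acid is `CC(C)C(N)(O)[C:3](O)=[O:5]`, and its partner is `[H][H]`. C3 is the carboxyl carbon, bonded to a hydroxyl group, to O5 by a double bond, and to a carbon that carries an amino group, a hydroxyl group and an isopropyl group. In the product `CC(C)C(N)(O)[CH:3](O)[OH:5]` C3 carries two hydroxyl groups and one hydrogen. Three bonds are made or lost between the two drawings: C3-Ha forms, O5-Hb forms, and Hb-Ha breaks. C3-O5 drops to a single bond. The four named atoms close a ring of four at the saddle point.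

The forecaster argued that the hydroxyl group on C3 would feed electron density into the carbonyl group, and it reasoned that this should leave C3 a poorer target for Ha and, mistakenly, that it should leave O5 a poorer base for Hb; such donation in fact makes O5 a better base. To the forecaster the neighbouring saturated carbon would give no help. From all this it expected a very costly addition. The forecaster assumed that the product would give up the stabilisation of the acid group, and it inferred that the transition state should look like the product, that is, late. On the two new bonds it expected both to be long at the saddle point. The forecaster judged that oxygen would take up its hydrogen more readily than carbon, so the oxygen contact should be the shorter one.

Now to what the calculation gives for the geometry. The ring at the saddle point shows 2.14 Å for C3-Ha and 1.07 Å for O5-Hb and 1.37 Å for Hb-Ha at the transition state. To read how much bonding stands behind those distances a convention is needed: the charges are IAO charges and the bond orders are of Wiberg's kind, in the IAO basis, at B3LYP-D3(BJ)/def2-SVP on the data set's geometries. On the hydrogen molecule's own bond, Hb-Ha has made 76% of its change in bond order at the transition state. On the two new bonds, O5-Hb has made 66% of its change in bond order, and C3-Ha has made 18% of its change in bond order. The calculation gives a bond order of 1.28 for C3-O5. The charges it places on the two hydrogens are -0.49 e on Ha and 0.32 e on Hb. Over the ring as a whole, the three forming and breaking bonds have made 53% of their change in bond order on average, and the calculation gives a synchronicity of 0.66 at the transition state.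

Next comes the question of height, and for that the bookkeeping has to be stated: barriers are counted from the separate reactants, each as the data set optimised it on its own; unless something else is named they are given in electronic energy, in the gas phase, at B3LYP-D3/TZVP. Bond orders and charges are ours, at B3LYP-D3(BJ)/def2-SVP on the geometries of the RGD1 data set; the energies are that set's own, at B3LYP-D3/TZVP; the set assigned the saddle point to this reaction with a trained classifier, and it reports no path followed from it at a DFT level. For the addition the calculation gives a barrier of 70.9 kcal/mol in electronic energy at B3LYP-D3/TZVP in the gas phase (above the separate reactants, each as the data set optimised it on its own). Between the two sides it gives a reaction energy of -9.9 kcal/mol in electronic energy at B3LYP-D3/TZVP in the gas phase (between the molecules of the two sides, each as the data set optimised it on its own). For the way back it gives an 80.8 kcal/mol reverse barrier in electronic energy at B3LYP-D3/TZVP in the gas phase (above the product as the data set optimised it on its own).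

That leaves the four items to set side by side, one at a time. On the height: the blind forecast of 80.0 kcal/mol for the barrier in electronic energy at B3LYP-D3/TZVP in the gas phase (above the separate reactants, each as the data set optimised it on its own) lies 9.1 kcal/mol over the calculated value. On the carbon contact: the blind forecast of 1.50 Å for C3-Ha at the transition state is 0.64 Å shorter than the calculated value. On the oxygen contact: the forecast of 1.35 Å for O5-Hb is 0.28 Å longer than the calculated value. On the look of the saddle point: the blind forecast that the transition state would be late does not hold: this is a central transition state.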